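`O[N+:5]1=[C-:3][CH2:1]CN1`

Student: In this ring a hydrogen moves from one carbon to the carbon next to it; how do I follow that along the path, and how high is the climb?

Begin with the bonds. C3-H1 forms and C1-H1 breaks. These are the two bonds drawn differently on the two sides as far as the hydrogen is concerned. The reactant is `O[N+:5]1=[C-:3][CH2:1]CN1`, a five-membered ring in which N5 carries a hydroxyl group and a formal positive charge, and C3 carries a formal negative charge and no hydrogen. C1 is the ring neighbour of C3 and holds H1. The product is `O[N:5]1NC[CH:1]=[CH:3]1`. There the former H1 stands on C3, both formal charges are gone, N5-C3 drops to a single bond and C3-C1 rises to a double bond. The whole change, written with its labels, is `O[N+:5]1=[C-:3][CH2:1]CN1>>O[N:5]1NC[CH:1]=[CH:3]1`.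

C1, C3 and H1 are the three atoms among which the hydrogen travels, and at the saddle point they close a three-membered ring; N5 stands outside that ring.

That leaves several things open. Where along the path does the transition state lie? How do the two bonds to H1 stand against each other there? How high is the barrier?

Two conventions come before any number. For the energies, energies are given in electronic energy at B3LYP-D3(BJ)/def2-SVP in the gas phase, unless something else is named, and a barrier is counted from the minimum at the reactant end of the path. For the bonds, bond orders are Wiberg bond orders in the IAO basis.

Now walk the path from the reactant end, and keep your eye on H1 and its two distances, the one to C1 and the one to C3. On the way up there is a point worth a stop: 29% into the stretch of the path in which the bonds change, the electronic energy at B3LYP-D3(BJ)/def2-SVP in the gas phase stands at 26.2 kcal/mol above the minimum at the reactant end of the path; C3-H1 is 1.51 Å long (bond order 0.17), C1-H1 is 1.19 Å long (0.73).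

Next, look for the top. In the calculation the transition state comes at 56% of the stretch of the path in which the bonds change. As for its character, judged by how far the bond changes have come, the transition state is central. The question about the two bonds to H1 gets its reply at the same place: at the transition state, C1-H1 and C3-H1 are about equally far along. For the path as a whole, along the path the bonds change in one stage.

Now the height. The path's own energy profile has a 37.7 kcal/mol barrier in electronic energy above the minimum at the reactant end of the path at B3LYP-D3(BJ)/def2-SVP in the gas phase. A single-point energy on the same geometries yields a 37.8 kcal/mol barrier in electronic energy above the minimum at the reactant end of the path at ωB97M-V/def2-TZVP//B3LYP-D3(BJ)/def2-SVP in the gas phase.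

Beyond the top, keep watching the same two distances, now with H1 on the side of C3. Ask where the hydrogen stands close to the product end of the stretch, and what energy the molecule has there. The computed path shows it: 95% into the stretch of the path in which the bonds change, the electronic energy at B3LYP-D3(BJ)/def2-SVP in the gas phase stands at 15.8 kcal/mol above the minimum at the reactant end of the path; C3-H1 is 1.13 Å long (bond order 0.87), C1-H1 is 1.81 Å long (0.06).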